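On seeing `c1c(c2ccccc2cc1)[C@@H](Sc1n[c:3](nc(Nc2ccc(cc2)C2CCCCC2)n1)[Cl:6])C(OCC)=O.c1cc(cc[c:7]1[O-:8])F>>C1CCCCC1c1ccc(cc1)Nc1nc(S[C@H](c2c3ccccc3ccc2)C(=O)OCC)n[c:3](n1)[O:8][c:7]1ccc(F)cc1.[Cl-:6]`, the forecaster thought of the two ring nitrogens beside C3. The forecaster reasoned that they should take up the negative charge as the oxygen adds, so that the ring should be strongly activated.

What must change in the drawing? The step is an attack of an anionic nucleophile at an aromatic carbon that bears a halogen. The ring of the substrate has six atoms, three of them nitrogen. In the substrate C3 bears Cl6, and in the product it bears O8 of the 4-fluorophenoxide. So C3-O8 forms and C3-Cl6 breaks, and chloride stands as the second product.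

How high should the barrier be? The forecaster reasoned that the amino group and the thioether should donate electrons and soften the activation somewhat. The forecaster thought that so activated a ring should make the attack itself easy. The forecaster argued that the phenoxide should sit strongly bound to the acidic amino hydrogen and to the polarized hydrogen on the carbon next to the ester group and sulfur. The forecaster reasoned that part of this binding would have to be given up for the oxygen to reach C3, and that this would raise the barrier.

And how should the transition state look? The forecaster reasoned that in the gas phase an addition adduct should be at best a very shallow intermediate, with chloride a good leaving group on an electron-poor ring. The forecaster pictured a transition state looking like that adduct. The forecaster expected C3-O8 to be largely formed there. The forecaster expected C3-Cl6 to be stretched moderately beyond its normal length.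

What comes out for the height? OrbMol v2 (a neural network potential) gave both energies and geometries. Gas-phase electronic energy is meant, counted from the complex of the two partners. The step as a whole has a -30.0 kcal/mol reaction energy, between the minima at either end, where the products stay together as one complex. The calculation finds a 4.9 kcal/mol barrier. The blind forecast of 11.0 kcal/mol for the barrier was 6.1 kcal/mol too high. The barrier counts from one conformer and arrangement of the partners, and a lower one is not ruled out.

Where does the oxygen stand? Bond orders (Wiberg) and charges were taken from GFN2-xTB. The optimised structures have C3-O8 of length 1.34 Å in the path's last minimum and a C3-O8 distance of 2.04 Å in the transition structure. The forecast of 1.85 Å for C3-O8 ended up 0.19 Å too short. Alongside stand a bond order of 0.28 for C3-O8 and a bond order of 1.29 for C7-O8.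

Where does the chlorine stand? The saddle point carries a bond order of 0.94 for C3-Cl6. On this side the computed geometries show a C3-Cl6 length of 1.74 Å in the path's first minimum and a C3-Cl6 distance of 1.75 Å at the saddle point. The guess of 2.00 Å for C3-Cl6 lay 0.25 Å too long. The potential mimics ωB97M-V/def2-TZVPD. The energy of the saddle point was lowered by three tenths of a kcal/mol, to match DFT on like steps.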